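Groups on the reacting atoms, straight off the drawing: `N#C[C:6]1(C#N)[CH2:3][N:5]1c1ccc(C(=O)C(F)(F)F)cc1>>N#C[C-:6](C#N)[N+:5](c1ccc(C(=O)C(F)(F)F)cc1)=[CH2:3]`. C6 bears two cyano groups and no hydrogen. C3 is a methylene carbon with two hydrogens. N5 bears a benzene ring directly and no hydrogen. Para to N5 on that benzene ring sits a trifluoroacetyl group: a ketone carbonyl whose carbon is joined to the benzene ring on one side and to a trifluoromethyl group on the other. The reactant is an aziridine: a three-membered ring of two carbons and one nitrogen, neutral as drawn, with no formal charge on any atom. Note to self: the ring atoms are C6, C3 and N5, each bonded to the other two. In this step C6-C3, the ring's carbon-carbon bond, breaks and the ring opens. N5-C3 rises to a double bond. What is new in the product, an azomethine ylide: N5 carries a formal positive charge, C6 carries a formal negative charge, and C3 is the methylene end of the new double bond.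

This reaction's class has a card (the numbers of one class's reactions, counted together), which rests on 49 reactions of our own computing; each is, as drawn, a ring opening of an aziridine to an azomethine ylide; all of them start from an aziridine-2,2-dicarbonitrile with an aryl or hetaryl group on nitrogen. The level is ωB97M-V/def2-TZVP//B3LYP-D3(BJ)/def2-SVP in the gas phase, the energies are electronic, and a barrier counts from the minimum at the reactant end of the path. The card's median barrier is 32.6 kcal/mol, and eight of ten of its barriers lie between 32.1 kcal/mol and 33.5 kcal/mol. On its own members, one left out at a time, the card's estimate errs by 0.6 kcal/mol on the mean and stays within two kcal/mol for 98% of them. For this reaction the estimate, the median of the other members, is 32.6 kcal/mol. 33.5 kcal/mol is the barrier from this reaction's own calculation. Of the card's barriers eight in ten fill a range, and this one lies at its upper edge, within 0.1 kcal/mol of that end. By 0.9 kcal/mol the estimate is too low: a miss larger than the card's mean error, 0.6 kcal/mol. At the saddle point, for C6-C3 the card's middle eight tenths run from 2.00 Å to 2.02 Å, the card's estimate is 2.01 Å, the calculated length 2.03 Å.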